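We put the step on the board: `[Rh+2:6]<-1<-2<-3<-4(<-[n:3]5c(nccc5Sc5cccc(c5)Cl)-c5[cH:4]cccn5)(<-[cH]5[cH]4[cH]3[cH]2[cH-]15)[O:5]C(=[O:1])C(C)(C)C>>[Rh+2:6]<-1<-2<-3<-4<-5([c:4]6c(-c7nccc([n:3]75)Sc5cccc(c5)Cl)nccc6)(<-[cH]5[cH]4[cH]3[cH-]2[cH]51)<-[O:5]=C(C(C)(C)C)[OH:1]`. We start at the chlorine on the far phenyl ring, pass through the sulfur into the pyrimidine, cross to the pyridine ring, where C4 carries H4, and return through N3 to Rh6. Arrows in the drawing mark atoms through which ligands lend electrons to the metal, and neighbouring carbons with arrows are held side-on as one unit. At the start Rh6 carries cyclopentadienyl and pivalate. At the start C4 touches Rh6, although the drawing gives no bond. The drawing shows a metalation of an aromatic carbon by rhodium, with the proton passed to a bound carboxylate. As drawn, Rh6-C4 and H4-O1 form, and C4-H4 breaks. Behind coordinates and energies stands a neural network potential, OrbMol v2.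

The forecast came first, from a forecaster who saw a note on the starting form, the drawing and the kind of step, and no number. The forecaster took the bare cyclopentadienyl ring to donate less than a permethylated one, which left the rhodium strongly electrophilic, and read the pivalate as a good internal base, with O1 free and already near H4 while O5 stayed on the metal. With N3 anchoring the substrate, the start looked pre-organised, the costly opening of the carboxylate and the approach of the bond already paid, and only a modest barrier seemed left. The electron-poor pyridine ring was thought to acidify H4 and help the proton across, at some cost in donation from the bond to the metal, while the remote arylthio group was judged to matter little. In the product the forecaster pictured a strong Rh6-C4 bond and a neutral acid held through its carbonyl oxygen, and weighed the gain from that bond against the loss of the anionic oxygen donor, which pointed to a slightly downhill step. The saddle was imagined as a concerted ring arrangement, with the metal-carbon bond almost formed, C4-H4 substantially stretched and the proton roughly midway to O1.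

Now we turn to the calculation. OrbMol v2 approximates ωB97M-V/def2-TZVPD, and a small network taught at that level on similar steps corrected the electronic energies. The start is the form with one arm of the carboxylate free, and the cost of reaching it from the chelate is left out. The measure is gas-phase electronic energy, from the first minimum. The path makes a climb of 5.8 kcal/mol to the saddle point. A single initial conformer stands behind the barrier. The guess for the barrier, 9.0 kcal/mol, was 3.2 kcal/mol too high. The step ends 15.4 kcal/mol below its start. The guess for the end minus the start, -2.0 kcal/mol, was 13.4 kcal/mol too high.

Next we write up the bonds in play. At the transition state Rh6-C4 reads 2.21 Å; it is 2.50 Å in the first minimum and 2.02 Å in the second minimum. The guess for Rh6-C4 at the transition state, 2.20 Å, was 0.01 Å too short. C4-H4 moves from 1.09 Å in the first minimum to 1.27 Å at the saddle. The forecast of 1.33 Å for C4-H4 at the transition state lay 0.06 Å too long. H4-O1 is 1.40 Å at the saddle point and 0.98 Å in the second minimum. The angle C4-H4-O1 is 166° in the transition state, and at the transition state the angle O5-Rh6-C4 comes to 100°. Rh6-O5 runs from 2.02 Å in the first minimum to 2.06 Å at the saddle point and to 2.13 Å in the second minimum. Rh6-N3 stands at 2.11 Å at the transition state, against 2.10 Å in the first minimum and 2.10 Å in the second minimum.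

We keep the last notes in the margin of our board. Zero-point energy is missing from the electronic energies, while a hydrogen moves in this step. The complex is a cation with one charge, taken without a counterion. The earlier and later steps of the cycle were left out.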